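The question is how high the barrier is and what the transition state looks like in the step `C[C@H:4]1[CH:2]=[C:9](c2ccc(Cl)cc2)[CH2:5][S:8]1(=O)=O>>C/[CH:4]=[CH:2]\[C:9](c1ccc(Cl)cc1)=[CH2:5].O=[S:8]=O`. The forecaster reasoned that the methyl group on C4 would make that carbon secondary. It reasoned that C4-S8 would be the weaker and more polarizable of the two bonds to sulfur. The forecaster expected C4-S8 to be stretched further at the transition state. C5-S8 at the unsubstituted methylene carbon was expected to be somewhat shorter there. Both bonds were expected to stand beyond a normal single bond and yet to remain unbroken. The forecaster argued that the chloroaryl group on C9 would conjugate with the forming diene, and that this would pull the barrier down somewhat. It reasoned that the diene would be only partly formed at the transition state, and that the saddle point would lie in the central region of the path. The forecaster inferred from this a value for the barrier in electronic energy and a length for each bond to sulfur.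

As drawn, from left to right, this step is a cheletropic loss of sulfur dioxide from a 3-sulfolene to a diene.

The reactant is a ring of five atoms. Going round it, S8 is bonded to C4, C4 to C2, C2 to C9 through the drawn double bond, C9 to C5 and C5 back to S8. S8 carries two oxygens, C4 the methyl group, C9 the chloroaryl group, and C5 is a methylene carbon. Two bonds break, C4-S8 and C5-S8, and sulfur leaves with its two oxygens as a separate molecule. In the diene, C4-C2 and C9-C5 are drawn as double bonds and C2-C9 as a single bond.

The lengths of the two bonds to sulfur come next. The optimised reactant has C4-S8 at 1.85 Å at the reactant end of the path and C5-S8 at 1.83 Å. The saddle point between reactant and products has a single imaginary frequency of 305i cm-1. At that structure the calculation finds C4-S8 at 2.52 Å at the transition state; the forecast of 2.45 Å for C4-S8 came out 0.07 Å too short, which counts as a hit. For the second bond to sulfur the computed structure has C5-S8 at 2.16 Å; the forecast of 2.30 Å for C5-S8 came out 0.14 Å too long, which counts as a hit.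

How far the bonds have come is a matter of bond orders and charges, and the charges are IAO charges and the bond orders are of Wiberg's kind, in the IAO basis, at B3LYP-D3(BJ)/def2-SVP. The two bonds to sulfur show a bond order of 0.25 for C4-S8 at the transition state and a bond order of 0.43 for C5-S8. The carbon frame shows a bond order of 1.42 for C4-C2, a bond order of 1.29 for C9-C5 and a bond order of 1.43 for C2-C9. The sulfur atom carries 1.90 e on S8 at the reactant end of the path, then 1.49 e on S8 at the transition state. The carbon with the methyl group carries -0.28 e on C4 at the reactant end of the path, then -0.12 e on C4 at the transition state. The methylene carbon carries -0.45 e on C5 at the reactant end of the path, then -0.36 e on C5 at the transition state. In terms of progress, C4-S8 has made 66% of its change in bond order, and C5-S8 has made 44% of its change in bond order. The two breaking bonds have made 56% of their change in bond order on average. At the transition state, C5-S8 is less advanced than C4-S8. Turning to the imaginary mode, C4-S8 makes up 46% of the stretching of the two breaking bonds in the imaginary mode, and C5-S8 makes up 54% of the stretching of the two breaking bonds in the imaginary mode. Along the path the bonds change in one stage. On where the saddle point lies along the path, the blind forecast that the transition state would be central holds: the saddle point is central.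

Now the energies. Unless something else is named, an energy here is an electronic energy at ωB97M-V/def2-TZVP on geometries from B3LYP-D3(BJ)/def2-SVP in the gas phase, and a barrier is counted from the minimum at the reactant end of the path. The step as a whole comes with a reaction energy of 15.4 kcal/mol in electronic energy between the minima at the two ends of the path at ωB97M-V/def2-TZVP//B3LYP-D3(BJ)/def2-SVP in the gas phase. The barrier is the remaining quantity. Keeping the structures of the saddle point and of the minima on both sides as B3LYP-D3(BJ)/def2-SVP gave them, the barrier in electronic energy above the minimum at the reactant end of the path in the gas phase is 23.4 kcal/mol at B3LYP-D3(BJ)/def2-SVP, 35.6 kcal/mol at M06-2X/def2-TZVP, 30.9 kcal/mol at PBE0-D3(BJ)/def2-SVP, 36.2 kcal/mol at PBE0-D3(BJ)/def2-TZVP and 37.6 kcal/mol at ωB97M-V/def2-TZVP. The blind forecast of 33.0 kcal/mol for the barrier in electronic energy above the minimum at the reactant end of the path at ωB97M-V/def2-TZVP//B3LYP-D3(BJ)/def2-SVP in the gas phase came out 4.6 kcal/mol too low.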